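What can be read off the drawing before any number is asked for? The reactant is `CC(=C(N)N)[C@H](C)O`, with the reacting atoms labelled `C[C:6](=[C:7](N)N)[C@H:4](C)[OH:2]`. C4 is a saturated carbon bearing a hydrogen, a methyl group and the hydroxyl oxygen O2. C6, next to it, carries a methyl group and is doubly bonded to C7. C7 bears two amino groups. In the product, `C/[C:6]([C:7](N)(N)[OH:2])=[CH:4]\C`, the hydroxyl group stands on C7 beside both amino groups. So C4-O2 breaks and C7-O2 forms. C7-C6 drops to a single bond, and C4-C6 rises to a double bond. The four reacting atoms O2, C4, C6 and C7 make up a ring of four atoms at the transition state.

What would one expect from these structures alone? The forecaster reasoned that the two amino groups on C7 could take up positive charge passed on from C4 through the double bond. It reasoned that the methyl groups on C4 and C6 would help a little further. With the cationic part so well supported, the oxygen was expected to let go of C4 before it bonded to C7. The forecaster pictured the oxygen roughly midway between the two carbons at the saddle point, so the transition state should be central. The forecaster assumed that no true intermediate would exist in the gas phase, so that the path should have a single saddle. A shift of this kind would normally be costly, but the forecaster thought that the push of the amino groups should bring the barrier down.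

What has to be fixed before any value can be read? On the energies, what follows is electronic energy at B3LYP-D3(BJ)/def2-SVP in the gas phase wherever nothing else is named, with each barrier counted from the minimum at the reactant end of the path. As for the other quantities, the charges are IAO charges and the bond orders are of Wiberg's kind, in the IAO basis.

Where does the oxygen stand at the reactant end of the stretch? There, 1% into the stretch of the path in which the bonds change, the electronic energy at B3LYP-D3(BJ)/def2-SVP in the gas phase stands at 23.3 kcal/mol above the minimum at the reactant end of the path; C7-O2 is 2.54 Å long (bond order 0.03), C4-O2 is 1.62 Å long (0.84). The thing to watch next is O2 on its way from one carbon to the other, and what that costs.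

How high is the top? The climb ends in a barrier in electronic energy above the minimum at the reactant end of the path at B3LYP-D3(BJ)/def2-SVP in the gas phase that comes to 52.0 kcal/mol. A second functional on the same geometries yields a barrier in electronic energy above the minimum at the reactant end of the path at ωB97M-V/def2-TZVP//B3LYP-D3(BJ)/def2-SVP in the gas phase that comes to 49.1 kcal/mol. On the height, the blind forecast of 32.0 kcal/mol for the barrier in electronic energy above the minimum at the reactant end of the path at B3LYP-D3(BJ)/def2-SVP in the gas phase was 20.0 kcal/mol too low.

And where along the stretch is that top? The blind forecast that the transition state would be central holds: judged by how far the bond changes have come, the transition state is central.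

Which carbon has the oxygen on the far side of the saddle? Look at both contacts of O2 again: 74% into the stretch of the path in which the bonds change, the electronic energy at B3LYP-D3(BJ)/def2-SVP in the gas phase stands at 37.6 kcal/mol above the minimum at the reactant end of the path; C7-O2 is 1.95 Å long (bond order 0.53), C4-O2 is 2.48 Å long (0.07).

Do the two carbon-oxygen bonds change in turn? The sequence: the blind forecast that C4-O2 would change before C7-O2 along the path holds: along the path C7-O2 lags behind C4-O2.

Is there any pause on the way? The forecast that the path would run in one stage holds: the path runs in one stage.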